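The forecaster's first thought on seeing `C=[C:9](C)[CH:3](C)[C:6](=[O:2])[NH:7]N` was that a ring of four reacting atoms would have to be drawn tight at the transition state. The forecaster reasoned that this alone should make the step costly.

What do the drawn structures ask for? The whole reaction is `C=[C:9](C)[CH:3](C)[C:6](=[O:2])[NH:7]N>>C[CH:3]=[C:6]=[O:2].C=[C:9](C)[NH:7]N`. In the reactant C9 is bonded to C3, C3 to C6, and C6 to N7. In the products N7 is bonded to C9. The bond N7-C9 forms. The bond C3-C9 breaks, and the bond N7-C6 breaks. The bond C3-C6 rises to a double bond, which gives `CC=C=O` beside `C=C(C)NN`.

How high did the forecaster think the barrier would be? It reasoned that a strong carbon-carbon single bond would have to be given up. It thought that the stabilisation of the amide group would be given up as well. The forecaster noted no hydrogen transfer that could ease the exchange. Some relief was expected from the double bond at C9, which the forecaster thought could take up the lone pair of N7. The forecaster argued that the neighbouring amino group should make N7 somewhat more ready to attack. On balance it expected a very costly step.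

What lengths did it picture? The forecaster pictured C6 as already taking on the character of the cumulated product, so that N7-C6 should be strongly stretched. The forecaster thought that N7-C9 would be partly made, with C9 bridged between C3 and N7.

Where did it place the transition state? The forecaster expected products lying above the reactant and a cumulated unit that would be largely developed. It concluded that the transition state would be late.

The RGD1 data set reports no path followed from this saddle point at a DFT level; it assigned the saddle point to this reaction with a trained classifier. The saddle point and the energies are the set's: electronic energies at B3LYP-D3/TZVP in the gas phase, each side as the set optimised it, each molecule on its own. Ours, at B3LYP-D3(BJ)/def2-SVP on the set's geometries, are the bond orders (Wiberg, IAO basis) and the IAO charges.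

How long is the new bond at the saddle point? The optimised structure has N7-C9 measuring 1.64 Å at the transition state. For this distance, the forecast of 1.75 Å for N7-C9 was 0.11 Å too long, which counts as a hit.

What of the two bonds that break? In the same structure one finds C3-C9 measuring 1.83 Å and N7-C6 measuring 1.56 Å. Regarding the amide bond: the forecast of 1.90 Å for N7-C6 was 0.34 Å too long.

What do the bond orders say about the same three bonds? The analysis shows N7-C9 with a bond order of 0.70, and the bond order of C3-C9 at the transition state, 0.61, is smaller than that of N7-C6, 0.77. The two bonds of the cumulated fragment appear as C3-C6 with a bond order of 1.09 at the transition state and C6-O2 with a bond order of 1.88.

How far has each bond come? Counted as shares, N7-C9 has made 62% of its change in bond order, and C3-C9 has made 38% of its change in bond order. For the amide bond, N7-C6 has made 35% of its change in bond order. Set side by side, at the transition state, N7-C9 is further along than C3-C9, and C3-C9 and N7-C6 are about equally far along at the transition state. Over the set, the three forming and breaking bonds have made 45% of their change in bond order on average at the transition state. The blind forecast that the transition state would be late does not hold: this is a central transition state.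

How do the two sides stand in energy? The calculation finds a reaction energy that comes to 41.8 kcal/mol. For the way back there is a 47.3 kcal/mol reverse barrier above the separate products.

And how high is the climb in the forward direction? The data set has a barrier above the reactant that comes to 89.1 kcal/mol. On this height, the blind forecast of 85.0 kcal/mol for the barrier was 4.1 kcal/mol too low.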